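`c1c(ccc(CN2CC[CH:2]([C@:7]3([c:6]4ccccc4)[CH2:4][CH2:10][CH2:3][N:1]([C:9]([NH2:8])=O)[CH2:5]3)CC2)c1)Br`

Every bond and the configuration at C7 stay the same on both sides of this step; only the torsions around one ring alter. The molecule is `c1c(ccc(CN2CC[CH:2]([C@:7]3([c:6]4ccccc4)[CH2:4][CH2:10][CH2:3][N:1]([C:9]([NH2:8])=O)[CH2:5]3)CC2)c1)Br`.

OrbMol v2 (a neural network potential) provided the coordinates and energies.

The ring that moves is a piperidine, closed by the bonds N1-C3, C3-C10, C10-C4, C4-C7, C7-C5 and C5-N1. The atoms C3, C10, C4 and C5 are methylene groups. C7 lies one atom away from N1, through C5, and the other arc runs through C3, C10 and C4. N1 carries the carbonyl carbon C9, which also bears an oxygen and the amino nitrogen N8. C7 is quaternary: it holds a phenyl ring through C6 and a second piperidine ring through C2. The nitrogen of that second ring bears a benzyl group with bromine at the para position, and all of this hangs outside the moving part.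

The motion is a piperidine ring passing out of its chair.

The drawing leaves several matters open. How do the groups on C7 stand at the start? Which forms lie at the ends of the path? How far does the ring pucker along the way? How does the carbonyl group on N1 sit at the saddle? What does each direction cost?

In the chair, C6 on C7 is equatorial and C2 on C7 is axial. The path starts from this chair, which need not be the lower one. The two minima are a chair and a boat-like form. The total pucker of the ring goes from 0.56 Å in the chair to 0.58 Å in the transition state and to 0.74 Å in the boat-like form. The tilt about C9-N1, counted from flat, is about 5° in the transition state.

The potential imitates ωB97M-V with def2-TZVPD.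

The energies belong to the same three points on the path.

Counting starts at the first minimum, in gas-phase electronic energy.

Setting out from the first minimum, the ring makes a climb of 8.0 kcal/mol to the saddle point.

The path began from one starting conformer.

The boat-like form then faces a barrier of 3.8 kcal/mol for the way back. The end lies 4.2 kcal/mol above the start.

This is the first leg of a ring inversion; the way on to the other chair was not computed.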